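`FC(F)(F)[C:6]#[N+:9][S-:4].C/[CH:1]=[N:8]/c1ccc(Cl)cc1`

Two new bonds have to be made, C6-N8 and S4-C1, in `FC(F)(F)[C:6]#[N+:9][S-:4].C/[CH:1]=[N:8]/c1ccc(Cl)cc1>>C[C@H:1]1[S:4][N:9]=[C:6](C(F)(F)F)[N:8]1c1ccc(Cl)cc1`. The drawing also changes C6-N9, triple on the left and double on the right, and N8-C1, double on the left and single on the right. The step drawn here, read from left to right, is a 1,3-dipolar cycloaddition of a nitrile sulfide to an imine. Partner A is `FC(F)(F)[C:6]#[N+:9][S-:4]`, which bears S4, C6 and N9, and partner B is `C/[CH:1]=[N:8]/c1ccc(Cl)cc1`, which bears C1 and N8.

What sits on the reacting atoms? The trifluoromethyl group stands on C6, and C1 carries a methyl group and a hydrogen. N8 carries the chlorophenyl ring. S4 is the end atom of partner A, bonded to N9 alone. The drawn product holds a five-membered ring. Does the ring close through both new bonds in equal measure, or does one run on while the other waits? Which partner hands electrons to which, and what does each pay in distortion?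

Start with the geometry. How long are the forming bonds at the saddle point? The optimised structure has lengths of 1.98 Å for C6-N8 and 3.17 Å for S4-C1 at the transition state. For comparison, the path finishes with a C6-N8 distance of 1.38 Å at the product end of the path and an S4-C1 distance of 1.87 Å. How much bonding does a distance carry? Bond orders answer that. Bond orders are Wiberg bond orders in the IAO basis and charges are IAO charges, at B3LYP-D3(BJ)/def2-SVP. Which of the new bonds has come further? The structure carries a bond order of 0.34 for C6-N8 at the transition state and a bond order of 0.12 for S4-C1. C6-N8 is further along than S4-C1 at the transition state. C6-N8 has covered 29% of the way to its product bond order at the transition state, and S4-C1 has covered 12% of the way to its product bond order. What of the drawn multiple bonds? Here the computed values are a bond order of 2.15 for C6-N9 and a bond order of 1.72 for N8-C1. Where between reactant and product does this place the saddle point? The two forming bonds have made 20% of their change in bond order on average, and this is an early transition state.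

Now the electrons: which way do they go? Partner B has given up 0.19 e of charge at the transition state, and partner A has taken up 0.19 e of charge at the transition state. Which pair of frontier orbitals lies closer? The gap from the HOMO of partner B to the LUMO of partner A at B3LYP-D3(BJ)/def2-SVP, 4.5 eV, is smaller than the gap from the HOMO of partner A to the LUMO of partner B at B3LYP-D3(BJ)/def2-SVP, 5.8 eV.

What does it cost to bend each partner into shape? Barriers are counted from the separated molecules; unless something else is named they are given in electronic energy, in the gas phase, at ωB97M-V/def2-TZVP//B3LYP-D3(BJ)/def2-SVP. In the calculation, the electronic distortion energy of partner A at B3LYP-D3(BJ)/def2-SVP in the gas phase, 11.6 kcal/mol, is larger than that of partner B, 1.0 kcal/mol. The calculation also finds an electronic interaction energy of -19.0 kcal/mol between the two distorted partners at the transition state at B3LYP-D3(BJ)/def2-SVP in the gas phase.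

How high is the step itself? The climb comes out as a 6.8 kcal/mol barrier in electronic energy above the complex of the two partners at ωB97M-V/def2-TZVP//B3LYP-D3(BJ)/def2-SVP in the gas phase. The same saddle point carries a -2.0 kcal/mol barrier in electronic energy above the separated molecules at ωB97M-V/def2-TZVP//B3LYP-D3(BJ)/def2-SVP in the gas phase. The separated molecules first bind to a complex that lies 8.8 kcal/mol below them; the saddle point lies above that complex and below the separated molecules: hence the minus sign. Where does the step end? The step closes with a reaction energy in electronic energy between the separate, relaxed molecules of the two sides at ωB97M-V/def2-TZVP//B3LYP-D3(BJ)/def2-SVP in the gas phase that comes to -53.9 kcal/mol.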